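One group is swapped and nothing else: the amino member `N#[C:7][CH2:8]/[C:6](N)=[N:1]/O` carries an amino group on C6, and the hydrogen member `N#CC/C=N/O` carries a plain hydrogen there. The step is drawn alike for both, and for the amino member it is `N#[C:7][CH2:8]/[C:6](N)=[N:1]/O>>N#[C:7][N:1](O)[C:6](N)=[CH2:8]`. The carbon of the cyano group, C7, moves from C8 over to N1. Reading the bonds off the drawing, N1-C7 forms, C8-C7 breaks, C8-C6 rises to a double bond and C6-N1 drops to a single bond. The reacting atoms N1, C7, C8 and C6 form a ring of four atoms at the transition state. The swapped group therefore sits directly on a reacting atom: C6 makes no new bond and breaks none, yet both of its bonds inside that ring change.

As a chemist looking at those two drawings, I want to know three things. How high is the barrier with each group on C6? How far have the forming and breaking bonds come in each member? What charge sits on the atoms next to C6?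

Energies come in here, and the level is ωB97M-V/def2-TZVP//B3LYP-D3(BJ)/def2-SVP in the gas phase and the energies are given in electronic energy, unless something else is named; a barrier is counted from the minimum at the reactant end of the path. In the calculation, going from the hydrogen member to the amino member lowers the barrier in electronic energy above the minimum at the reactant end of the path at ωB97M-V/def2-TZVP//B3LYP-D3(BJ)/def2-SVP in the gas phase by 7.5 kcal/mol, from 76.4 kcal/mol to 68.9 kcal/mol.

Now the two transition states, side by side, where by bond order is meant the Wiberg bond order in the IAO basis, by charge the IAO charge, at B3LYP-D3(BJ)/def2-SVP. The bonds to ask about are N1-C7, the one forming, and then C8-C7, the one breaking. How do they stand against each other? N1-C7 is further along than C8-C7 at the transition state of the hydrogen member. Across the pair, the two members are about the same in the mean share of their change in bond order that the two forming and breaking bonds have made, the charge on C7 and the synchronicity, all at the transition state. As for the position along the path, the transition state is late in both members.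

That leaves the two neighbours of C6, one on each side of it in the ring. At C8, the carbon that C7 is leaving, the charge on C8 at the transition state of the hydrogen member, -0.38 e, is more positive than that at the transition state of the amino member, -0.44 e. At N1, the atom that receives C7 and also holds the hydroxy group, the charge on N1 at the transition state of the hydrogen member, 0.10 e, is more positive than that at the transition state of the amino member, 0.03 e.

The products are `[CH2:8]=[C:6](N)[N:1](O)[C:7]#N` and `[CH2:8]=[CH:6][N:1](O)[C:7]#N`, each with C7 now on N1. As for where the step ends, the reaction energy in electronic energy between the minima at the two ends of the path at ωB97M-V/def2-TZVP//B3LYP-D3(BJ)/def2-SVP in the gas phase for the hydrogen member, 23.0 kcal/mol, is lower than that for the amino member, 29.0 kcal/mol.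

Does the barrier go with the charge on N1?

In this pair the lower barrier in electronic energy above the minimum at the reactant end of the path at ωB97M-V/def2-TZVP//B3LYP-D3(BJ)/def2-SVP in the gas phase goes with the less positive charge on N1 at the transition state.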